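`CC(C)(C)[N+:9](=[CH2:5])[O-:4].N#C[C:3]#[C:1]C#N>>CC(C)(C)[N:9]1[CH2:5][C:3](C#N)=[C:1](C#N)[O:4]1`

`C1CC1[N+:9](=[CH2:5])[O-:4].N#C[C:3]#[C:1]C#N>>N#C[C:3]1=[C:1](C#N)[O:4][N:9](C2CC2)[CH2:5]1`

The two reactions shown share their class: either one, taken from left to right as drawn, is a 1,3-dipolar cycloaddition of a nitrone to an alkyne.

One thing separates the two reactions: the group on N9, tert-butyl in the tert-butyl member and cyclopropyl in the cyclopropyl member. The first is a carbon carrying three methyl groups, the second a carbon in a three-membered ring. On the left-hand side of each reaction stand two molecules. One is the nitrone, with N9 double-bonded to the methylene carbon C5 and single-bonded to O4, a plus charge on N9 and a minus charge on O4. The other is an alkyne, its triple bond between C3 and C1, with a cyano group on each of those two carbons. On the right-hand side stands one molecule, a five-membered ring running N9, C5, C3, C1, O4. Two bonds are new there: C5-C3 and O4-C1. No link between two atoms is gone. C5-N9 drops to a single bond, C3-C1 is a double bond where it was a triple bond, and the charges on N9 and O4 are gone. The changed group stands on N9 on both sides, and N9 is an atom whose bonds change; on the right-hand side the group lies outside the ring. C5 and O4, which take the new bonds, are next to N9, and C3 and C1 lie further off.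

The four numbers rest on the structures optimised at B3LYP-D3(BJ)/def2-SVP; gas phase and electronic energy are common to the four reaction energies; lower means further towards the negative; at 1.0 kcal/mol or less apart, two reaction energies are too close to call; one definition serves both members: right-hand side less left-hand side, taken between the separate, relaxed molecules of the two sides.

At B3LYP/def2-SVP the tert-butyl member shows a reaction energy of -40.8 kcal/mol, the cyclopropyl member one of -42.7 kcal/mol; the cyclopropyl member's reaction energy is the lower of the two, by 1.9 kcal/mol.

Taken at B3LYP-D3(BJ)/def2-SVP, the reaction energy is -48.0 kcal/mol in the tert-butyl member's case and -48.6 kcal/mol in the cyclopropyl member's; the two differ by 0.6 kcal/mol: too close to call.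

Subtracting the tert-butyl member's reaction energy from the cyclopropyl member's gives the energy of a formal exchange: the cyclopropyl member's reaction forwards, the tert-butyl member's backwards.

The shifts from B3LYP/def2-SVP to B3LYP-D3(BJ)/def2-SVP are -7.2 kcal/mol (the tert-butyl member) and -5.9 kcal/mol (the cyclopropyl member); the difference was -1.9 kcal/mol and becomes -0.6 kcal/mol: a change of 1.3 kcal/mol.

Within the class (301 counted pairs from 307 reactions), this change of level shifts a reaction energy by 6.6 kcal/mol and the difference within a pair by 0.6 kcal/mol, median sizes; in eight pairs out of ten the difference changes by at most 1.3 kcal/mol; 211 pairs can be ranked at B3LYP/def2-SVP, and at B3LYP-D3(BJ)/def2-SVP the ranking is unchanged in 178, reversed in none and lost, as too close, in 33; this pair is part of that count.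

Given a further pair from this class, the difference at B3LYP/def2-SVP is kept as the estimate at B3LYP-D3(BJ)/def2-SVP, with 1.3 kcal/mol either way covering eight cases out of ten; of the 211 ranked pairs the ranking survives in 178; single reaction energies are shifted at least twice as much, 6.6 kcal/mol against 0.6 kcal/mol in the median; the counts compare one setting with the other and give no verdict on either level.

In this pair the difference changes by 1.3 kcal/mol, within the rule's 1.3 kcal/mol; at B3LYP/def2-SVP the lower reaction energy belongs to the cyclopropyl member; at B3LYP-D3(BJ)/def2-SVP the call is too close.

How often such an estimate holds was counted on some computed cases of the class; for further cases it may hold less often.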